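Take the reaction as drawn, `C[C:5]#[CH:3].CC(C)[S:8][OH:6]>>CC(C)[S@:8](/[CH:3]=[CH:5]/C)=[O:6]`, and you see that two bonds have to be made, C5-H6 and C3-S8, and one has to be broken, O6-H6. The step drawn here, read from left to right, is a syn addition of a sulfenic acid to an alkyne over five centres, giving the vinyl sulfoxide.

Let us read the two partners. On the left you have `[CH:3]#[C:5]C`, the alkyne: C3 is its terminal carbon and carries a hydrogen of its own, C5 carries the methyl group, and C5-C3 is drawn as a triple bond. Next to it stands `CC(C)[S:8][OH:6]`, the sulfenic acid: S8 bears the isopropyl group and O6, and H6 sits on O6. Now look at the right-hand side, `C/[CH:5]=[CH:3]/[S@:8](=[O:6])C(C)C`. Follow H6, and you find it on C5. Follow S8, and you find it joined to C3, still holding O6 and the isopropyl group. C5-C3 is drawn as a double bond there, with the methyl group on C5, and O6-S8 has gone from a single to a double bond. So the atoms you have to watch are C3, C5, H6, O6 and S8: H6 has to go from O6 to C5, and S8 has to reach C3, the other carbon of the alkyne.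

Now we walk along the path from the reactant end, and you need two conventions for that. What follows is electronic energy at B3LYP-D3(BJ)/def2-SVP in the gas phase, with each barrier counted from the complex of the two partners, wherever nothing else is named. By bond order is meant the Wiberg bond order in the IAO basis.

Start with the two bonds to be made, C5-H6 and C3-S8, and with O6-H6 beside them: once 26% of the stretch of the path in which the bonds change lies behind, the electronic energy at B3LYP-D3(BJ)/def2-SVP in the gas phase has come to 14.9 kcal/mol above the complex of the two partners; C5-H6 measures 1.76 Å (bond order 0.13), C3-S8 measures 2.51 Å (0.20), O6-H6 measures 1.01 Å (0.73).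

Carry on to the top of the climb. How high is it? The computed path has a barrier that comes to 18.9 kcal/mol in electronic energy above the complex of the two partners at B3LYP-D3(BJ)/def2-SVP in the gas phase. Beside it stands a barrier that comes to 22.6 kcal/mol in electronic energy above the complex of the two partners at ωB97M-V/def2-TZVP//B3LYP-D3(BJ)/def2-SVP in the gas phase. Where on the path does the transition state lie? The transition state comes at 44% of the stretch of the path in which the bonds change, and judged by how far the bond changes have come, the transition state is early.

Now take the bonds one by one. Where does each reach the middle of its change? C5-H6 reaches half of its change at 47% of the stretch of the path in which the bonds change, C3-S8 reaches half of its change at 46% of that stretch, and O6-H6 reaches half of its change at 47% of that stretch. Do O6-H6 and C5-H6, the two bonds at H6, change together or one after the other? Along the path O6-H6 and C5-H6 change together, and at the transition state, O6-H6 and C5-H6 are about equally far along.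

Walk on and look again at C5-H6, C3-S8 and O6-H6: once 50% of the stretch of the path in which the bonds change lies behind, the electronic energy at B3LYP-D3(BJ)/def2-SVP in the gas phase has come to 15.7 kcal/mol above the complex of the two partners; C5-H6 measures 1.24 Å (bond order 0.59), C3-S8 measures 2.32 Å (0.54), O6-H6 measures 1.38 Å (0.30).

At 50% of that stretch the path is not yet at its end: the energy there lies 33.1 kcal/mol above the minimum at the product end of the path. For the whole step the calculation gives a -17.4 kcal/mol reaction energy in electronic energy between the minima at the two ends of the path at B3LYP-D3(BJ)/def2-SVP in the gas phase.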